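`CC[C:4](=[O:8])[CH-:3][N+:7]#[C:9]C1CC1`

Question: what does the group on C9 do to the barrier and to the transition state of this ring closure?

The single change is that group: cyclopropyl in `CC[C:4](=[O:8])[CH-:3][N+:7]#[C:9]C1CC1`, acetoxymethyl in `CC[C:4](=[O:8])[CH-:3][N+:7]#[C:9]COC(C)=O`. The rest of the two molecules is alike. C4 carries O8 and an ethyl group, C3 bears the formal negative charge, N7 bears the formal positive charge, and N7 is triply bonded to C9. The closure is drawn for the cyclopropyl member as `CC[C:4](=[O:8])[CH-:3][N+:7]#[C:9]C1CC1>>CC[c:4]1[o:8][c:9](C2CC2)[n:7][cH:3]1`, and for the acetoxymethyl member as `CC[C:4](=[O:8])[CH-:3][N+:7]#[C:9]COC(C)=O>>CC[c:4]1[o:8][c:9](COC(C)=O)[n:7][cH:3]1`. C9-O8 forms, and the ring closes through C3, C4, O8, C9 and N7. In the same step C4-O8 drops to a single bond, C9-N7 drops to a double bond, and C3-C4 gains double-bond character. The varied group stands directly on C9, an atom that gains a bond.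

What does a change on that atom do to the barrier? The setting, unless another is named: electronic energy, ωB97M-V/def2-TZVP//B3LYP-D3(BJ)/def2-SVP, the gas phase, with a barrier measured from the reactant at its lowest located minimum. For this pair, going from the cyclopropyl member to the acetoxymethyl member raises the barrier in electronic energy above the reactant at its lowest located minimum at ωB97M-V/def2-TZVP//B3LYP-D3(BJ)/def2-SVP in the gas phase by 2.4 kcal/mol, from 1.2 kcal/mol to 3.6 kcal/mol. Beside this stands a second comparison: the barrier in electronic energy above the reactant at its lowest located minimum at B3LYP-D3(BJ)/def2-SVP in the gas phase for the acetoxymethyl member, 5.2 kcal/mol, is higher than that for the cyclopropyl member, 2.8 kcal/mol.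

Now the two transition states, taken bond by bond. By bond order is meant the Wiberg bond order in the IAO basis, by charge the IAO charge, at B3LYP-D3(BJ)/def2-SVP. The group stands on C9. The bond to ask about is C9-O8. How far has it come in each member? In the calculation, the share of its change in bond order that C9-O8 has made at the transition state of the cyclopropyl member, 10%, and that at the transition state of the acetoxymethyl member, 13%, are about the same. As for the place of the saddle points on the path, the transition state is early in both members.

C9 is the atom that carries the group. What charge does it hold at the saddle point? Here, the charge on C9 at the transition state of the acetoxymethyl member, 0.11 e, is more negative than that at the transition state of the cyclopropyl member, 0.14 e. The other end of the new bond is O8, the oxygen of the carbonyl group in the drawn reactant. What charge does that atom hold? For this atom, the charge on O8 at the transition state of the acetoxymethyl member, -0.45 e, is more positive than that at the transition state of the cyclopropyl member, -0.49 e.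

Where does each step end, once the ring stands complete? At the end of the path, the reaction energy in electronic energy between the reactant and the product, each at its lowest located minimum at ωB97M-V/def2-TZVP//B3LYP-D3(BJ)/def2-SVP in the gas phase for the cyclopropyl member, -46.7 kcal/mol, is lower than that for the acetoxymethyl member, -45.0 kcal/mol.

Does the charge on O8 go along with the barrier here?

In this pair the lower barrier in electronic energy above the reactant at its lowest located minimum at ωB97M-V/def2-TZVP//B3LYP-D3(BJ)/def2-SVP in the gas phase goes with the more negative charge on O8 at the transition state.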